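Look at the step as drawn: `CC(=O)/[CH:2]=[CH:5]/[CH:6]=[CH2:1].C/[N:9]=[CH:4]/C1CC1>>CC(=O)[C@@H:2]1[CH:5]=[CH:6][CH2:1][N:9](C)[C@@H:4]1C1CC1`. What sits on the reacting atoms? C2, at one end of the diene, carries the carbonyl group, and C1, at the other end, is a methylene end with no substituent. The inner carbons C5 and C6 carry only hydrogen. On the other molecule, C4 bears the cyclopropyl group, and N9, joined to C4 by a double bond, bears a methyl group.

What has to change? C2-C4 forms and C1-N9 forms, and the product holds a six-membered ring with N9 in it. C5-C6 rises to a double bond, while C2-C5, C6-C1 and C4-N9 each drop to a single bond. The step drawn here, read from left to right, is a hetero-Diels-Alder reaction of a diene with a heterodienophile.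

Where does the geometry come from? The saddle point and the minima on both sides were optimised at B3LYP-D3(BJ)/def2-SVP, and every other level you meet here is a single point on those geometries. At the saddle point the reacting atoms form a ring of six atoms, and the arrangement is endo, with cyclopropyl as the reference group, and the carbonyl group on C2 is s-cis to the reacting double bond beside it.

Two questions are open for you. How high is the barrier of this step? And how far does that number differ from level to level? Fix the convention now: unless something else is named, barriers are counted from the separated molecules and given in electronic energy, in the gas phase, at B3LYP-D3(BJ)/def2-SVP.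

Take the shifts in order, one basis set after another, one functional after another. What does a change of basis set alone do? With B3LYP-D3(BJ)/def2-SVP as the reference, B3LYP-D3(BJ)/def2-TZVP//B3LYP-D3(BJ)/def2-SVP gives a barrier, counted from the separated molecules, that is 4.1 kcal/mol higher, in electronic energy in the gas phase. And with another functional on a different basis set? With B3LYP-D3(BJ)/def2-SVP as the reference, M06-2X/6-31G(d)//B3LYP-D3(BJ)/def2-SVP gives a barrier, counted from the separated molecules, that is 2.7 kcal/mol higher, in electronic energy in the gas phase. Now keep that functional and change its basis set. With B3LYP-D3(BJ)/def2-SVP as the reference, M06-2X/def2-TZVP//B3LYP-D3(BJ)/def2-SVP gives a barrier, counted from the separated molecules, that is 5.2 kcal/mol higher, in electronic energy in the gas phase. One further functional remains for you. With B3LYP-D3(BJ)/def2-SVP as the reference, ωB97M-V/def2-TZVP//B3LYP-D3(BJ)/def2-SVP gives a barrier, counted from the separated molecules, that is 6.2 kcal/mol higher, in electronic energy in the gas phase.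

You have the shifts, so what are the barriers themselves, in the same order of levels? Keeping the structures of the saddle point and of the minima on both sides as B3LYP-D3(BJ)/def2-SVP gave them, the barrier in electronic energy above the separated molecules in the gas phase is 15.9 kcal/mol at B3LYP-D3(BJ)/def2-SVP, 20.0 kcal/mol at B3LYP-D3(BJ)/def2-TZVP, 18.6 kcal/mol at M06-2X/6-31G(d), 21.1 kcal/mol at M06-2X/def2-TZVP and 22.1 kcal/mol at ωB97M-V/def2-TZVP.

Now the reaction energies, level by level, from the separate molecules to the product. The geometry's own level gives a -26.0 kcal/mol reaction energy in electronic energy between the separate, relaxed molecules of the two sides at B3LYP-D3(BJ)/def2-SVP in the gas phase. Beside it stands a -18.0 kcal/mol reaction energy in electronic energy between the separate, relaxed molecules of the two sides at B3LYP-D3(BJ)/def2-TZVP//B3LYP-D3(BJ)/def2-SVP in the gas phase. Next comes a -31.7 kcal/mol reaction energy in electronic energy between the separate, relaxed molecules of the two sides at M06-2X/6-31G(d)//B3LYP-D3(BJ)/def2-SVP in the gas phase, and then a -26.9 kcal/mol reaction energy in electronic energy between the separate, relaxed molecules of the two sides at M06-2X/def2-TZVP//B3LYP-D3(BJ)/def2-SVP in the gas phase. The row closes with a -28.4 kcal/mol reaction energy in electronic energy between the separate, relaxed molecules of the two sides at ωB97M-V/def2-TZVP//B3LYP-D3(BJ)/def2-SVP in the gas phase.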